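Before anyone speaks of a barrier, what can actually be seen? In `C/[CH:1]=[S+:4]/[O-:5]`, C1 carries a methyl group and one hydrogen and is doubly bonded to S4. S4 bears the formal positive charge, and O5, attached to it, bears the formal negative charge. The partner `[CH:8]#[CH:7]` has one hydrogen on each of C7 and C8 and no other group. The product is `C[C@@H:1]1[S:4][O:5][CH:7]=[CH:8]1`, with the methyl group still on C1. Two bonds form, C1-C8 and O5-C7, and a five-membered ring of C1, C8, C7, O5 and S4 closes. C1-S4 drops to a single bond, and the triple bond of the partner is drawn as a double bond in the ring.

How high is the saddle point between these two sides? A sceptic asks something else straight away: high in which kind of energy, counted from where, and at which level? One saddle point carries several numbers, and each is correct only with its label attached. So the convention comes first: unless something else is named, an energy here is an electronic energy at ωB97M-V/def2-TZVP on geometries from B3LYP-D3(BJ)/def2-SVP in the gas phase, and a barrier is counted from the separated molecules. On this footing the step has a 21.3 kcal/mol barrier in electronic energy above the separated molecules at ωB97M-V/def2-TZVP//B3LYP-D3(BJ)/def2-SVP in the gas phase.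

What does the zero-point correction do to that figure? The step then has a 22.5 kcal/mol barrier in electronic energy with zero-point energy above the separated molecules at ωB97M-V/def2-TZVP//B3LYP-D3(BJ)/def2-SVP in the gas phase. Going from electronic energy to electronic energy with zero-point energy at B3LYP-D3(BJ)/def2-SVP in the gas phase raises the barrier, counted from the separated molecules, by 1.3 kcal/mol.

Enthalpy is the next thing to check, and the calculation finds a 21.5 kcal/mol barrier in enthalpy above the separated molecules at ωB97M-V/def2-TZVP//B3LYP-D3(BJ)/def2-SVP in the gas phase. Going from electronic energy to enthalpy at B3LYP-D3(BJ)/def2-SVP in the gas phase moves the barrier, counted from the separated molecules, by 0.3 kcal/mol, which counts as about the same.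

The free energy of activation is the difference in free energy between the transition state and the reactants in their standard state, the quantity that transition state theory connects to a rate constant. For this step the figure is a 32.4 kcal/mol barrier in free energy (harmonic, 1 atm) above the separated molecules at ωB97M-V/def2-TZVP//B3LYP-D3(BJ)/def2-SVP in the gas phase. Going from electronic energy to free energy (harmonic, 1 atm) at B3LYP-D3(BJ)/def2-SVP in the gas phase raises the barrier, counted from the separated molecules, by 11.2 kcal/mol.

What happens when the low modes are handled another way? The answer is a 32.5 kcal/mol barrier in free energy (low modes after Grimme, 1 atm) above the separated molecules at ωB97M-V/def2-TZVP//B3LYP-D3(BJ)/def2-SVP in the gas phase.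

And which standard state is meant? That choice still has to be named, and the step shows a 30.6 kcal/mol barrier in free energy (harmonic, 1 M) above the separated molecules at ωB97M-V/def2-TZVP//B3LYP-D3(BJ)/def2-SVP in the gas phase, beside a 30.6 kcal/mol barrier in free energy (low modes after Grimme, 1 M) above the separated molecules at ωB97M-V/def2-TZVP//B3LYP-D3(BJ)/def2-SVP in the gas phase. Going from electronic energy to free energy (harmonic, 1 M) at B3LYP-D3(BJ)/def2-SVP in the gas phase raises the barrier, counted from the separated molecules, by 9.3 kcal/mol.

One question is left: what does a change of level do while the structures stay as they are? Here, on the geometries optimised at B3LYP-D3(BJ)/def2-SVP, the saddle point's and those of the minima on both sides, the barrier in electronic energy above the separated molecules in the gas phase comes to 11.5 kcal/mol at B3LYP-D3(BJ)/def2-SVP, 16.4 kcal/mol at M06-2X/6-311+G(d,p), 16.0 kcal/mol at ωB97X-D/def2-SVP and 21.3 kcal/mol at ωB97M-V/def2-TZVP.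

Each of the two remaining levels can also be held against the one that supplied the geometries. Set against B3LYP-D3(BJ)/def2-SVP, M06-2X/6-311+G(d,p)//B3LYP-D3(BJ)/def2-SVP raises the barrier, counted from the separated molecules, by 4.9 kcal/mol, both in electronic energy in the gas phase. Set against B3LYP-D3(BJ)/def2-SVP, ωB97X-D/def2-SVP//B3LYP-D3(BJ)/def2-SVP raises the barrier, counted from the separated molecules, by 4.5 kcal/mol, both in electronic energy in the gas phase.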